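`CO[C:4]1=[N:2][C@@H:9]([N+](=O)[O-])[CH2:8]1`

Question: which bonds change in this step, how far has each come at the transition state, and how high is the barrier?

In the reactant, C4 carries the methoxy group and is double-bonded to N2. C9 carries the nitro group and one hydrogen and is joined to N2 by a single bond. C8 is a methylene that links C4 and C9. The reactant has a ring of four atoms, and the methoxy and nitro groups stand on two different ring carbons, with N2 between those carbons on one side and C8 on the other. The methoxy group therefore sits on the atom shared by two of the changing bonds, and the nitro group sits on one end of the bond that has to go.

The step as drawn is `CO[C:4]1=[N:2][C@@H:9]([N+](=O)[O-])[CH2:8]1>>CO[C:4](/[N:2]=[CH:9]\[N+](=O)[O-])=[CH2:8]`. As drawn, from left to right, this step is a four-electron ring opening of a 1-azetine.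

In the product, C8 is a terminal methylene on C4, C4 keeps its methoxy group, and C9 keeps its nitro group and its hydrogen. Reading the two sides against each other, C8-C9 breaks, and no new link appears between atoms that were apart. C8-C4 rises to a double bond, N2-C9 rises to a double bond, and C4-N2 drops to a single bond. The four former ring atoms end up as an open chain running C8, C4, N2, C9.

Three questions are open. How far has the breaking bond stretched at the saddle point? Where do the three bonds that change order stand there? Does either end of the breaking bond collect charge on the way?

The bond orders are of Wiberg's kind, in the IAO basis and the charges are IAO charges, at B3LYP-D3(BJ)/def2-SVP. The optimised structures have a C8-C9 distance of 1.56 Å at the reactant end of the path and a C8-C9 distance of 2.20 Å at the transition state. The same saddle point has C8-C9 with a bond order of 0.48, and C8-C9 has covered 54% of the way to its product bond order. The other three bonds stand at C8-C4 with a bond order of 1.29, N2-C9 with a bond order of 1.44 and C4-N2 with a bond order of 1.35.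

Now the charges at the two ends of the breaking bond. The methylene end appears as C8 with a charge of -0.29 e at the reactant end of the path and C8 with a charge of -0.34 e at the transition state. The end with the nitro group appears as C9 with a charge of 0.07 e at the reactant end of the path and C9 with a charge of 0.08 e at the transition state.

Where between reactant and product does this structure lie? The transition state is central, and the path runs in one stage.

How high is the climb? Barriers are counted from the reactant at its lowest located minimum; unless something else is named they are given in electronic energy, in the gas phase, at ωB97M-V/def2-TZVP//B3LYP-D3(BJ)/def2-SVP. The barrier in electronic energy above the reactant at its lowest located minimum in the gas phase, always with the saddle point and the minima on both sides as optimised at B3LYP-D3(BJ)/def2-SVP, comes to 36.1 kcal/mol at B3LYP-D3(BJ)/def2-SVP, 41.1 kcal/mol at M06-2X/def2-TZVP, 40.0 kcal/mol at PBE0-D3(BJ)/def2-TZVP, 42.8 kcal/mol at ωB97X-D/def2-TZVP and 41.5 kcal/mol at ωB97M-V/def2-TZVP.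

Does a continuum medium move that barrier? For the first of two media, going from the gas phase to the SMD (solvation model based on density) continuum model of acetonitrile at B3LYP-D3(BJ)/def2-SVP, in electronic energy, raises the barrier, counted from the reactant at its lowest located minimum, by 2.2 kcal/mol. For the second, going from the gas phase to the SMD (solvation model based on density) continuum model of toluene at B3LYP-D3(BJ)/def2-SVP, in electronic energy, raises the barrier, counted from the reactant at its lowest located minimum, by 1.1 kcal/mol.

Where does the step end? The open chain lies at the far side of the saddle point, with a reaction energy in electronic energy between the separate, relaxed molecules of the two sides at ωB97M-V/def2-TZVP//B3LYP-D3(BJ)/def2-SVP in the gas phase that comes to 14.4 kcal/mol.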